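I look at the reactant, `N/[CH:9]=[CH:2]\[C:6](=O)[CH2:8]O`. C9 carries the amino group and one hydrogen. C9 is double-bonded to C2. C2 is bonded to the carbonyl carbon C6. C6 holds the hydroxymethyl carbon C8.

Now the product of channel 1, `N[CH:9]([CH:2]=[C:6]=O)[CH2:8]O`. C8 sits on C9. I commit to the bond list. C8-C9 forms. C8-C6 breaks. C2-C9 drops to a single bond. C6-C2 rises to a double bond, and the carbonyl carbon becomes the middle of a ketene unit. C9 in the product has four different neighbours: the amino group, the hydroxymethyl group, the ketene carbon C2 and a hydrogen. The four reacting atoms, C8, C9, C2 and C6, form a ring of four atoms at the transition state.

Now channel 2, `N/[CH:9]=[CH:2]\[C:6](=O)[CH2:8]O>>N[C@@H:9]([CH:2]=[C:6]=O)[CH2:8]O`. I check the bonds one by one. The list is the same. What is different in the drawing? Only C9 in the product: channel 2 writes a configuration there, `N[C@@H](C=C=O)CO`, and channel 1 writes none. The two channels are one and the same reaction, which gives both enantiomers, and any gap between their numbers comes only from the shapes of the structures computed, not from the hand or stereo mark drawn.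

What would one expect from the drawings alone? The forecaster reasoned that the same atoms and the same connectivity are at work in both channels. The forecaster argued that the reactant is achiral, so that the two sides of C9 open to C8 would be mirror images of each other. The forecaster inferred that the two transition states would then be mirror images with identical energies. It thought that the channel with no configuration written would be one of these two images. The two barriers should then coincide.

I need conventions before I weigh anything. For the energies, the level is B3LYP-D3/TZVP in the gas phase and the energies are given in electronic energy, unless something else is named; a barrier is counted from the reactant as the data set optimised it on its own. The energies are the RGD1 data set's own, at B3LYP-D3/TZVP; the set assigned each saddle point to its reaction with a trained classifier and reports no path followed from any of them at a DFT level; bond orders and charges are ours, at B3LYP-D3(BJ)/def2-SVP on the data set's geometries. For the bonds, by bond order is meant the Wiberg bond order in the IAO basis, at B3LYP-D3(BJ)/def2-SVP on the data set's geometries.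

I turn to the two saddle points. On where they stand between the two sides: the transition state is central in both channels. On the two bonds of C8: the two channels are about the same in the mean share of their change in bond order that the two forming and breaking bonds have made, the share of its change in bond order that C8-C9 has made, the share of its change in bond order that C8-C6 has made and the synchronicity, all at the transition state.

Next, the product side. The calculation gives a reaction energy on channel 1 of 15.6 kcal/mol in electronic energy at B3LYP-D3/TZVP in the gas phase (between the molecules of the two sides, each as the data set optimised it on its own). It gives a reaction energy on channel 2 of 15.6 kcal/mol in electronic energy at B3LYP-D3/TZVP in the gas phase (between the molecules of the two sides, each as the data set optimised it on its own). Side by side, the reaction energy in electronic energy at B3LYP-D3/TZVP in the gas phase (between the molecules of the two sides, each as the data set optimised it on its own) on channel 1, 15.6 kcal/mol, and that on channel 2, 15.6 kcal/mol, are about the same.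

Now the barriers. On the two heights: the blind forecast that the two barriers would come out about the same holds: the barrier in electronic energy at B3LYP-D3/TZVP in the gas phase (above the reactant as the data set optimised it on its own) on channel 1, 69.4 kcal/mol, and that on channel 2, 69.7 kcal/mol, are about the same. On the gap the calculation finds that the barrier in electronic energy at B3LYP-D3/TZVP in the gas phase (above the reactant as the data set optimised it on its own) of channel 2 and that of channel 1 lie 0.3 kcal/mol apart, which counts as about the same. On the apparent fork itself: channel 1 and channel 2 are the same reaction, so there is no winner to name.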